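`CC/[CH:7]=[CH:8]/[CH:5]=[CH:1]\[CH:4]=[CH2:9]`

One bond has to be made, C9-C7, and none has to be broken outright. The remaining changes are changes of order along the carbon chain. In the labelled reaction `CC/[CH:7]=[CH:8]/[CH:5]=[CH:1]\[CH:4]=[CH2:9]>>CC[C@@H:7]1[CH2:9][CH:4]=[CH:1][CH:5]=[CH:8]1` the reactant `CC/[CH:7]=[CH:8]/[CH:5]=[CH:1]\[CH:4]=[CH2:9]` is an open chain of conjugated double bonds that carries an ethyl group on C7 and ends in the methylene carbon C9. The product `CC[C@@H:7]1[CH2:9][CH:4]=[CH:1][CH:5]=[CH:8]1` is a six-membered ring. Read from the drawings, C9-C4 drops to a single bond. C1-C5 drops to a single bond, and C8-C7 drops to a single bond. C4-C1 rises to a double bond, and C5-C8 rises to a double bond. C7 goes from a carbon of a double bond to a saturated ring carbon that holds the ethyl group, and it becomes a stereocentre. C9 remains a methylene carbon and joins the ring.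

Several matters are left open by the drawings. How long is the contact between the two chain ends at the start of the stretch in which the bonds change, and what energy has been spent there? Where on that stretch does the transition state lie? How high is the barrier? Does the ring closure pass through any resting point on the way?

Two conventions are needed for the discussion. On the energies, barriers are counted from the minimum at the reactant end of the path; unless something else is named they are given in electronic energy, in the gas phase, at B3LYP-D3(BJ)/def2-SVP. On the bonding, by bond order is meant the Wiberg bond order in the IAO basis.

The place to look at the reactant end is the gap between the methylene carbon and the carbon that bears the ethyl group. In the calculation, 4% into the stretch of the path in which the bonds change, the electronic energy at B3LYP-D3(BJ)/def2-SVP in the gas phase stands at 10.2 kcal/mol above the minimum at the reactant end of the path; C9-C7 is 2.76 Å long (bond order 0.07).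

The next matter is the top of the profile and its position. On the computed path, the transition state comes at 46% of the stretch of the path in which the bonds change. There the same contact is again the quantity to read: 46% into the stretch of the path in which the bonds change, the electronic energy at B3LYP-D3(BJ)/def2-SVP in the gas phase stands at 19.6 kcal/mol above the minimum at the reactant end of the path; C9-C7 is 2.29 Å long (bond order 0.40). As for its character, judged by how far the bond changes have come, the transition state is early. For the new bond itself, C9-C7 is half changed at 52% of the stretch of the path in which the bonds change.

The height of the profile can now be stated. At the level of the geometry the ring closure has a 19.6 kcal/mol barrier in electronic energy above the minimum at the reactant end of the path at B3LYP-D3(BJ)/def2-SVP in the gas phase. A single-point evaluation on the same geometries yields a 23.2 kcal/mol barrier in electronic energy above the minimum at the reactant end of the path at ωB97M-V/def2-TZVP//B3LYP-D3(BJ)/def2-SVP in the gas phase. The two values stand side by side here, and nothing in the present data decides between them.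

On the question of a resting point, the path has a single stage.

What remains is the product side of the saddle point, where the thing to watch is once more the distance between the chain ends and the order of the bond between them. At a point beyond the transition state, 73% into the stretch of the path in which the bonds change, the electronic energy at B3LYP-D3(BJ)/def2-SVP in the gas phase stands at 9.5 kcal/mol above the minimum at the reactant end of the path; C9-C7 is 1.98 Å long (bond order 0.79).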